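`C1CC1C1([S@@H+:5][SiH2-:9])CC1`

Two bonds have to change, Si9-H5 and S5-H5, in the reaction as drawn, `C1CC1C1([S@@H+:5][SiH2-:9])CC1>>C1CC1C1([S:5][SiH3:9])CC1`. The step drawn here, read from left to right, is a shift of a hydrogen from sulfur to silicon in the Lewis adduct of a silylene with a single thiol molecule, the second half of the insertion into the S-H bond, computed in the gas phase. The reactant is a neutral molecule with two formal charges on adjacent atoms: S5 is a positive centre carrying H5, Si9 and a carbon substituent, with its configuration specified in the drawing, and Si9 is a negative centre carrying two further hydrogens. The carbon substituent is a cyclopropane ring that bears a cyclopropyl group on the carbon attached to sulfur. S5-H5 breaks, H5 passes from S5 to Si9, and Si9-H5 forms. The product is an uncharged silyl sulfide: Si9 carries three hydrogens, and S5 has two neighbours, Si9 and the ring carbon. Each barrier stands above the reactant at its lowest located minimum; every barrier here is an electronic energy at B3LYP-D3(BJ)/def2-SVP; every structure stays as optimised in the gas phase; a solvent model changes the energy alone. This step's barrier is 16.1 kcal/mol in the gas phase and 20.5 kcal/mol in a conductor-like polarizable continuum model of acetonitrile: a change of +4.4 kcal/mol. Across the 141 steps counted in this class, the barrier shifts by a median of +3.7 kcal/mol, in eight of ten steps by +2.8 kcal/mol to +4.6 kcal/mol; this step belongs to those counted and lies within that span. If a further step of this class is in question, add 3.7 kcal/mol to the value in the gas phase, and the result estimates that step's barrier in the conductor-like model of acetonitrile, plus or minus 0.9 kcal/mol, the farthest that the span runs from its median; what the margin covers is the shift's spread among the counted steps, not a model's error. Taking this step as the case, 16.1 kcal/mol plus 3.7 kcal/mol is 19.8 kcal/mol; computed in the conductor-like model of acetonitrile, the barrier is 20.5 kcal/mol; the gap, 0.7 kcal/mol, lies inside the margin; without the 3.7 kcal/mol of the rule the gap is 4.4 kcal/mol.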